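`C[B:3](C)[O:4][C:5](C(F)F)=[CH2:1].[CH2:7]=[O:2]`

Two boron enolates meet formaldehyde, and they differ in the group on C5. The difluoromethyl member reacts as `C[B:3](C)[O:4][C:5](C(F)F)=[CH2:1].[CH2:7]=[O:2]>>C[B:3](C)[O:2][CH2:7][CH2:1][C:5](C(F)F)=[O:4]`. The 3-fluorophenyl member starts from `[CH2:1]=[C:5]([O:4][B:3](C)C)c1cccc(F)c1`. In both, C5 is bonded to C1 and to O4, and O4 carries B3 with its two methyl groups.

As drawn, C1-C7 forms, B3-O2 forms and O4-B3 breaks, so boron passes from O4 to O2. The varied group stands on none of the atoms of these three bonds; it sits next to C1 and O4. At the transition state the reacting atoms form a ring of six atoms, a chair in both members.

What should the change do to the barrier? The forecaster reasoned that the two fluorines of the difluoromethyl group would withdraw strongly through the bonds and drain density from C1. It expected the same group to offer no conjugative return and to destabilize the developing carbonyl at C5. The aryl ring should conjugate with the enol double bond, and its meta fluorine should pull only mildly. The forecaster concluded that the 3-fluorophenyl member should have the lower barrier, and it guessed a size for the gap as well.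

What follows is electronic energy at ωB97M-V/def2-TZVP on geometries from B3LYP-D3(BJ)/def2-SVP in the gas phase wherever nothing else is named, with each barrier counted from the separated molecules. On the order of the two members, the blind forecast that the 3-fluorophenyl member would have the lower barrier holds: the barrier in electronic energy above the separated molecules at ωB97M-V/def2-TZVP//B3LYP-D3(BJ)/def2-SVP in the gas phase for the 3-fluorophenyl member, 0.2 kcal/mol, is lower than that for the difluoromethyl member, 1.4 kcal/mol. The blind forecast of 3.0 kcal/mol for the gap by which the 3-fluorophenyl member would lie below the other, both barriers taken in electronic energy above the separated molecules at ωB97M-V/def2-TZVP//B3LYP-D3(BJ)/def2-SVP in the gas phase, came out 1.8 kcal/mol too large, which counts as a hit. From one member to the other, the barrier in electronic energy above the separated molecules at ωB97M-V/def2-TZVP//B3LYP-D3(BJ)/def2-SVP in the gas phase of the difluoromethyl member lies 1.2 kcal/mol above that of the 3-fluorophenyl member.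

How far apart are the two carbons that must join? C1 stands next to the varied group, and C1-C7 at the transition state of the 3-fluorophenyl member, 2.75 Å, is longer than that bond at the transition state of the difluoromethyl member, 2.39 Å.

And what of boron, with O2 arriving and O4 leaving? B3-O2 at the transition state of the difluoromethyl member, 1.61 Å, is shorter than that bond at the transition state of the 3-fluorophenyl member, 1.72 Å. For the bond that breaks, O4-B3 at the transition state of the difluoromethyl member, 1.52 Å, is longer than that bond at the transition state of the 3-fluorophenyl member, 1.46 Å. Within each member, B3-O2 at the transition state of the 3-fluorophenyl member, 1.72 Å, is longer than O4-B3, 1.46 Å, and O4-B3 at the transition state of the difluoromethyl member, 1.52 Å, is shorter than B3-O2, 1.61 Å.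

How far have the bonds come? Bond orders are Wiberg bond orders in the IAO basis, at B3LYP-D3(BJ)/def2-SVP. On this measure, the mean share of their change in bond order that the three forming and breaking bonds have made at the transition state of the difluoromethyl member, 35%, is larger than that at the transition state of the 3-fluorophenyl member, 25%. The transition state is early in both members. Bond by bond, B3-O2 is further along than C1-C7 at the transition state of the difluoromethyl member, and B3-O2 is further along than O4-B3 at the transition state of the difluoromethyl member. At the transition state of the difluoromethyl member, O4-B3 and C1-C7 are about equally far along. Turning to the fluorinated ring, at the transition state of the 3-fluorophenyl member, C1-C7 is less advanced than B3-O2.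

How evenly do they change? The synchronicity at the transition state of the difluoromethyl member, 0.77, is larger than that at the transition state of the 3-fluorophenyl member, 0.68.

Where does the step end? Both products carry a ketone at C5 and boron on O2, as in `CB(C)OCCC(=O)C(F)F`. The reaction energy in electronic energy between the separate, relaxed molecules of the two sides at ωB97M-V/def2-TZVP//B3LYP-D3(BJ)/def2-SVP in the gas phase for the 3-fluorophenyl member, -34.7 kcal/mol, is lower than that for the difluoromethyl member, -31.9 kcal/mol.

Does the B3-O2 distance at the transition state go along with the barrier in this pair?

In this pair the lower barrier in electronic energy above the separated molecules at ωB97M-V/def2-TZVP//B3LYP-D3(BJ)/def2-SVP in the gas phase goes with the longer B3-O2 distance at the transition state.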